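Which bonds change in the step `CN(C)C(=O)c1ccc([C:4]2=[CH:7][C:3](=[O:6])[C:9](=[O:10])[O:2]2)cc1>>CN(C)C(=O)c1ccc([C:4]([CH:7]=[C:3]=[O:6])=[O:2])cc1.[C-:9]#[O+:10]`, and what do two calculations on one set of geometries give for its barrier? As drawn, from left to right, this step is a loss of carbon monoxide from a furan-2,3-dione to an alpha-oxoketene. O2-C9 and C9-C3 have to break, and no new pair of atoms is joined. Both bonds belong to the five-membered ring of the reactant, which runs from O2 through C4, C7, C3 and C9 back to O2. Breaking them takes C9 out of the ring with O10 still attached, and the four remaining ring atoms become an open chain. In the reactant, C4 carries O2 by a single bond, C7 by a double bond, and a benzene ring as its substituent. That benzene ring bears a dimethylamide group at the position opposite C4, and no bond of the ring or of the amide group changes. C7 carries the one hydrogen of the five-membered ring and is joined to C3 by a single bond. C3 bears O6 as a carbonyl oxygen, and C9 bears O10 as a carbonyl oxygen, so two carbonyl groups stand side by side in the ring. Four bonds change their drawn order. O2-C4 rises to a double bond, and C4 now bears a ketone oxygen beside the benzene ring. C7-C4 drops to a single bond and C3-C7 rises to a double bond, which leaves C3 with double bonds to C7 and to O6. C9-O10, drawn double in the ring, is drawn triple in the carbon monoxide, where C9 bears a formal negative charge and O10 a formal positive charge. Geometries from B3LYP-D3(BJ)/def2-SVP; on them electronic energies in the gas phase, barriers from the reactant at its lowest located minimum. -3.1 kcal/mol: by so much this step's barrier moves from B3LYP-D3(BJ)/def2-SVP, 28.4 kcal/mol, to B3LYP-D3(BJ)/def2-TZVP, 25.3 kcal/mol. For that change the class's median is -3.4 kcal/mol over 219 steps computed alike; eight of ten lie between -4.3 kcal/mol and -2.9 kcal/mol; this step lies inside that span. Add the class's median to a barrier at B3LYP-D3(BJ)/def2-SVP: in eight of ten or more of these steps the sum lay within 0.9 kcal/mol of the barrier at B3LYP-D3(BJ)/def2-TZVP; on a next step of the class allow for as much. Tried on this step: 25.0 kcal/mol expected, 25.3 kcal/mol found at B3LYP-D3(BJ)/def2-TZVP: off by 0.3 kcal/mol, inside the allowance.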